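Student: Which bonds have to be made and broken in `C/[CH:8]=[C:9](/C)[C@@H:3](C)[CH:2]=O>>C[C@@H:8]([CH:2]=O)/[C:9](C)=[CH:3]/C`?

Tutor: C2-C8 forms and C3-C2 breaks. The steps of its class are taken from two public data sets and computed anew: those in which the same pattern of bonds between the same elements forms, breaks and changes in order. Start with the reactant, `C/[CH:8]=[C:9](/C)[C@@H:3](C)[CH:2]=O`, an aldehyde on a chain of five carbons. C2 is the aldehyde carbon: it bears a doubly bonded oxygen and one hydrogen, and its one carbon neighbour is C3. C3 is a saturated stereocentre with one hydrogen and one methyl group, and its remaining neighbour is C9. C9 is an alkene carbon with a methyl group of its own, joined by a double bond to C8, and C8 bears one hydrogen and a methyl group. The methyl groups on C9 and C8 stand on opposite sides of that double bond as drawn. The aldehyde group thus has to pass from one end of the three-carbon unit C3, C9, C8 to the other, and C2 keeps its oxygen and its hydrogen throughout. At the saddle point the reacting atoms C2, C3, C9 and C8 form a ring of four atoms. In the same step C9-C8 drops to a single bond and C3-C9 rises to a double bond. The product, `C/[CH:3]=[C:9](\C)[C@@H:8](C)[CH:2]=O`, has C8 as its stereocentre, now bearing the aldehyde group beside its hydrogen and methyl group, and C3 as an alkene carbon with one hydrogen and a methyl group. Its labels aside, it is a stereoisomer of the reactant, with the methyl groups on C9 and C3 on the same side of the new double bond.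

Both barriers are electronic energies in the gas phase, counted from the minimum at the reactant end of the path, on geometries from B3LYP-D3(BJ)/def2-SVP. 56.7 kcal/mol at B3LYP/def2-SVP, 56.2 kcal/mol at B3LYP-D3(BJ)/def2-SVP: this step's barrier moves by -0.5 kcal/mol between the two. The class's own record, 808 steps computed alike: a median move of -0.4 kcal/mol, eight of ten from -1.4 kcal/mol to +0.4 kcal/mol: this step lies inside that span. The class's median move, -0.4 kcal/mol, is small: what counts on a next step of this class computed alike is the allowance: the barrier at B3LYP/def2-SVP with the median added came within 1.0 kcal/mol of the barrier at B3LYP-D3(BJ)/def2-SVP in eight of ten or more of these steps. For this step too the sum came within the allowance: 56.3 kcal/mol, 0.1 kcal/mol from its barrier at B3LYP-D3(BJ)/def2-SVP; without the median added the miss is 0.5 kcal/mol; this step is one of the 808 steps counted.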